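Take the bonds you have to make and break in `N#C[C:5]#[N+:9][O-:8].C[C:3](C)=[CH:4]C=O>>C[C:3]1(C)[C:5](C#N)=[N:9][O:8][C@H:4]1C=O`: which are they? Two bonds form, C5-C3 and O8-C4. Does anything break outright? As drawn, no: C3-C4 drops to a single bond, C5-N9 goes from a triple bond to a double bond, and the atoms of each pair stay joined.

Now read each partner. You have `N#C[C:5]#[N+:9][O-:8]`, a nitrile oxide: a chain of carbon C5, nitrogen N9 and oxygen O8, with a cyano group on C5. N9 carries the formal plus charge and O8 the formal minus charge. The other partner, `C[C:3](C)=[CH:4]C=O`, is an unsaturated aldehyde: C3 carries two methyl groups, C4 carries one hydrogen and the formyl group, and the double bond runs between these two carbons.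

Which end goes to which? Read the product, `C[C:3]1(C)[C:5](C#N)=[N:9][O:8][C@H:4]1C=O`. C5 is bonded to C3 and O8 is bonded to C4, so the oxygen end of the nitrile oxide lands on the carbon that holds the formyl group, and its carbon end lands on the carbon with the two methyl groups.

What does the closed ring look like? It has five members, C3, C5, N9, O8 and C4, in that order around the ring. The cyano group stays on C5 and the formyl group stays on C4, both outside the ring. C3 now has four carbon neighbours: two methyl groups, C4 and C5. C4 is a stereocentre, drawn with one definite configuration.

How many steps do you need? One: both new bonds arise in the same step, through a single saddle point. At that saddle point the reacting atoms form a ring of five atoms, and the carbonyl of the formyl group is s-cis to the reacting C3-C4 double bond. How high does the calculation put it?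

No structure was relaxed in a solvent: each number there rests on single points at the gas-phase geometries and is set against the gas phase; energies are electronic, at B3LYP-D3(BJ)/def2-SVP, the barrier counted from the complex of the two partners; 0.5 kcal/mol or less counts as about the same. The calculation gives a barrier of 17.1 kcal/mol in the gas phase. Acetonitrile lowers the barrier by 0.5 kcal/mol in the conductor-like model and lowers it by 0.4 kcal/mol in SMD: both count as about the same as in the gas phase. Toluene lowers the barrier by 0.2 kcal/mol in the conductor-like model and raises it by 0.5 kcal/mol in SMD: both count as about the same as in the gas phase. Between the two solvents in the conductor-like model the barrier differs by 0.3 kcal/mol, which counts as about the same. The charges are IAO charges. The labelled atoms are C5, N9 and O8 of the nitrile oxide and C3 and C4 of the aldehyde: at them C5-C3 and O8-C4 form, C3-C4 drops to a single bond, and C5-N9 goes from a triple bond to a double bond. The labelled atoms bear 0.29 e less charge, whatever its sign, at the transition state than at the reactant end of the path. Of every 100 steps computed alike whose labelled atoms bear over 0.10 e less charge, signs aside, at the transition state, acetonitrile in the conductor-like model lowers the barrier in 31, leaves it about the same in 36 and raises it in 33: this step is one of the 36 with about the same barrier; in SMD acetonitrile leaves this step's barrier about the same.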